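Bonds to make and break, named by label, all sit in this drawing: `C/[C:7](=[N:8]/[NH:1]O)[CH2:6]C>>C[CH3:6].C[C-:7]=[N+:8]=[N:1]O`. This step is classed by the bonds that change in it: a carbon-hydrogen bond forms, a carbon-carbon bond breaks, a hydrogen-nitrogen bond breaks and a nitrogen-nitrogen single bond becomes a double bond; the other members are steps that start from one molecule, taken from a public data set and computed anew, that share this pattern. Membership goes by the changing bonds and by which of them share an atom, not by what else the molecule bears; the largest member has 10 non-hydrogen atoms.

By label: C6-H1 forms, C6-C7 breaks, N1-H1 breaks, and N1-N8 rises to a double bond. The reactant is a single molecule, the hydrazone of butanone with a hydroxy group on its outer nitrogen, N1. As drawn, C7 carries a methyl group and the methylene carbon C6, and it is doubly bonded to N8. C6 bears two hydrogens and a methyl group of its own. N8 has a single bond to N1 and no hydrogen. N1 bears the hydroxy group and one hydrogen, H1, the hydrogen that changes partner. The reacting atoms make up a chain of C6, C7, N8 and N1, with H1 on N1 at one end and C6 at the other.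

Two molecules come out. One is ethane, in which C6 now bears three hydrogens, the former H1 among them, and its methyl group. In the other, C7 bears the methyl group and a formal negative charge, N8 is doubly bonded to both neighbours and bears a formal positive charge, and N1 bears the hydroxy group and no hydrogen.

The two barriers are taken from the minimum at the reactant end of the path; one level serves throughout, B3LYP-D3(BJ)/def2-SVP, for geometries and harmonic frequencies too; free energies are for an ideal gas at 1 atm, 298.15 K; in this class one molecule passes through the saddle point. The Gibbs free energy of activation is the electronic barrier plus the changes in zero-point energy and thermal enthalpy, plus the entropy term, which is minus the temperature times the change in entropy. This step's barrier goes from 79.1 kcal/mol in electronic energy to 72.6 kcal/mol in free energy: by -6.5 kcal/mol. By itself the entropy term is -1.3 kcal/mol: on one molecule's way to the saddle point, translation and nearly all rotation stay as they were. 51 steps of the class are counted: their median correction is -5.5 kcal/mol, and four of five run from -6.5 kcal/mol to -4.6 kcal/mol; this step's correction lies at the lower end of that range. Taking 5.5 kcal/mol off the electronic barrier of each of these steps gave the one in free energy to within 1.0 kcal/mol in at least four cases in five: the margin to keep. Applied here the rule yields 73.6 kcal/mol, the calculation 72.6 kcal/mol; that leaves 1.0 kcal/mol, which is inside the margin.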